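`c1c2nc(/[CH:9]=[CH:7]/C(NO)=O)oc2ccc1.C1[CH:2]=[CH:6][CH:5]=[CH:3]1`

What barrier and what transition-state lengths for C9-C2 and C7-C3 belong to the step `c1c2nc(/[CH:9]=[CH:7]/C(NO)=O)oc2ccc1.C1[CH:2]=[CH:6][CH:5]=[CH:3]1>>N(C([C@H:7]1[C@@H:3]2C[C@@H:2]([CH:6]=[CH:5]2)[C@@H:9]1c1oc2c(cccc2)n1)=O)O`?

The drawn structures come first. The substrate `c1(nc2ccccc2o1)/[CH:9]=[CH:7]/C(NO)=O` has a double bond between C7 and C9. C7 bears a carbonyl group whose nitrogen carries a hydroxyl group, and C9 bears a benzoxazole ring, attached at the ring carbon between its nitrogen and its oxygen. The cyclopentadiene `[CH:3]1C[CH:2]=[CH:6][CH:5]=1` has double bonds between C2 and C6 and between C5 and C3, and a methylene group joins C2 to C3. The product `c1cc2nc(oc2cc1)[C@H:9]1[C@H:2]2C[C@@H:3]([C@@H:7]1C(=O)NO)[CH:5]=[CH:6]2` carries C9-C2 and C7-C3 as new bonds. In it, C6-C5 becomes a double bond, while C7-C9, C2-C6 and C5-C3 drop to single bonds. Read left to right, the step is a Diels-Alder reaction.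

The forecaster saw the structures, the bonds that change, the method and what was asked, but no number. The forecaster reasoned that the cyclopentadiene would need little distortion in its locked shape. It reasoned that the carbonyl group on C7 and the benzoxazole ring on C9 would both lower the empty orbital of the alkene. The forecaster thought that neither group would act as strongly as a pair of ester or nitrile groups. It judged that donation from nitrogen would weaken the carbonyl group. The forecaster also reasoned that the alkene would lose conjugation with the ring as its carbons pyramidalized. It assumed that an electronic energy from separated molecules would carry no entropy penalty and would include attractive dispersion. It concluded that the step should be easier than with ethylene and close to a moderately activated acrylic system.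

For the two new bonds, the forecaster reasoned that the two groups would polarize the alkene in opposite senses. It judged that the benzoxazole ring would be the stronger acceptor because its ring nitrogen could take up negative charge. That should make C7 the more electrophilic alkene carbon. The forecaster expected attack of C3 at C7 to be ahead, with C7-C3 the shorter forming bond and C9-C2 the longer one.

The neural network potential OrbMol v2 yielded both geometries and energies. The potential mimics ωB97M-V with def2-TZVPD. Energies and geometries both carry a correction from a small network trained on related steps at the potential's target DFT level. Barriers are counted from the isolated molecules, as gas-phase electronic energy.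

The energy balance of the drawn step is a -29.9 kcal/mol reaction energy between the isolated, relaxed molecules of both sides. For the step itself the computation finds a barrier of 9.3 kcal/mol. The blind guess of 12.0 kcal/mol for the barrier came out 2.7 kcal/mol too high. One starting conformer lies behind the barrier.

The bonds at the transition state are the next question. GFN2-xTB provided charges and Wiberg bond orders. The saddle point shows a bond order of 0.31 for C9-C2 at the transition state and a bond order of 0.32 for C7-C3. It also has a bond order of 1.41 for C7-C9, a bond order of 1.46 for C2-C6 and a bond order of 1.45 for C5-C3. Beside these stands a bond order of 1.40 for C6-C5.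

As a yardstick for the lengths, the computed product has C9-C2 of length 1.57 Å at the path's product end and C7-C3 measuring 1.57 Å at the end of the path. The computed saddle point shows a C9-C2 length of 2.20 Å. The forecast of 2.36 Å for C9-C2 proved 0.16 Å too long. Its other new bond comes out with a C7-C3 separation of 2.20 Å at the saddle. The guess of 2.15 Å for C7-C3 proved 0.05 Å too short.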